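Start with what sits on the reacting atoms in `c1ccc([C:9]#[N+:7][S-:6])cc1.CC(C)[C:8]#[C:3]C>>CC(C)[c:8]1[c:9](-c2ccccc2)[n:7][s:6][c:3]1C`: a phenyl group on C9, an isopropyl group on C8, a methyl group on C3, and no carbon group on N7 or S6.

The step drawn here, read from left to right, is a 1,3-dipolar cycloaddition of a nitrile sulfide to an alkyne.

In `c1ccc([C:9]#[N+:7][S-:6])cc1`, the atoms C9, N7 and S6 form a chain of three. C9-N7 is drawn as a triple bond, N7 carries a formal plus charge, and S6 carries a formal minus charge and is bound to N7 alone. In `CC(C)[C:8]#[C:3]C`, C8-C3 is a triple bond between two carbons that each hold one carbon group, and neither of them bears a hydrogen. The two ends of this alkyne differ, and the drawing pairs C9 with C8; the opposite pairing is a different step, with a different isomer as its product, and it is not the one taken up here.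

Two bonds form, C9-C8 and S6-C3, and they tie the ends of the three-atom chain to the two alkyne carbons. No atom is lost: `CC(C)[c:8]1[c:9](-c2ccccc2)[n:7][s:6][c:3]1C` holds every atom of both molecules. Its five-membered ring is made of S6, N7, C9, C8 and C3, with sulfur and nitrogen as neighbours. C9-N7 and C8-C3, each drawn triple on the left, are drawn as ring bonds on the right. The formal charges of the left side are gone from the product, where S6 has two neighbours, N7 and C3.

Each barrier stands above the separated molecules; the geometries are those optimised in the gas phase, and a solvent model enters by single-point energies on them; the barriers told here are electronic energies, all at B3LYP-D3(BJ)/def2-SVP.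

This step's barrier stands at 10.3 kcal/mol in the gas phase and at 11.5 kcal/mol in a conductor-like polarizable continuum model of toluene: a change of +1.2 kcal/mol.

Taking the 413 counted steps of the class together, the barrier shifts by a median of +1.3 kcal/mol, in eight of ten steps by +1.0 kcal/mol to +2.0 kcal/mol; this step, itself counted, lies within that span.

When a further step of the class is taken up, the estimate of the barrier in the conductor-like model of toluene is the value in the gas phase plus 1.3 kcal/mol, plus or minus 0.7 kcal/mol, the farthest that the span runs from its median; the margin speaks of the shift alone and leaves open whether the continuum model is right; the margin of this class is larger than half of its median shift (0.7 kcal/mol against 1.3 kcal/mol): in eight of ten counted steps the barrier shifts the same way, by +1.0 kcal/mol at one end and +2.0 kcal/mol at the other.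

Taking this step as the case, 10.3 kcal/mol plus 1.3 kcal/mol is 11.6 kcal/mol; the barrier computed in the conductor-like model of toluene is 11.5 kcal/mol, so that 0.1 kcal/mol lies between the two, inside the margin; the barrier in the gas phase, left as it is, lies 1.2 kcal/mol from the value computed in the conductor-like model of toluene.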